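`CC(C)(C)O[C:7]1=[C:3](C(F)(F)F)[CH2:5][N:2]=[N:6][CH2:8]1`

On the ring of this starting material, a trifluoromethyl group sits on C3 and a tert-butoxy group, bound through its oxygen, sits on C7, and those two carbons share the ring's one carbon-carbon double bond. The step as drawn is `CC(C)(C)O[C:7]1=[C:3](C(F)(F)F)[CH2:5][N:2]=[N:6][CH2:8]1>>CC(C)(C)O[C:7]([C:3](C(F)(F)F)=[CH2:5])=[CH2:8].[N:2]#[N:6]`. As drawn, from left to right, this step is a retro-Diels-Alder loss of dinitrogen from a 3,6-dihydropyridazine to a diene.

Go round the ring and there are six atoms: C7, C3, C5, N2, N6 and C8. C5 and C8 are plain methylene carbons, each with two hydrogens and no other substituent. Each is bonded to one atom of the nitrogen-nitrogen double bond, C5 to N2 and C8 to N6. The two nitrogens carry no hydrogen and no substituent. C5 is the neighbour of C3, which puts one methylene beside the carbon with the trifluoromethyl group. C8 is the neighbour of C7, which puts the other methylene beside the carbon with the tert-butoxy group. The two sides of the ring therefore carry different groups.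

Two bonds break in this step: C5-N2 and C8-N6. They are the only two links between the nitrogen pair and the carbons, and N2-N6 ends up as the triple bond of dinitrogen. On the carbon side, C3-C7 drops to a single bond, C5-C3 rises to a double bond and C7-C8 rises to a double bond. No new bond forms between atoms that were unbonded in the ring. What is new in the diene `[CH2:8]=[C:7](OC(C)(C)C)[C:3](=[CH2:5])C(F)(F)F` is an open chain with two terminal methylene groups, and the tert-butoxy and trifluoromethyl groups now stand on its inner carbons, C7 and C3.

Electronic energies in the gas phase, barriers from the reactant at its lowest located minimum; both levels on geometries from B3LYP-D3(BJ)/def2-SVP. This step's barrier reads 10.0 kcal/mol at B3LYP/def2-SVP and 9.9 kcal/mol at B3LYP-D3(BJ)/def2-SVP, a move by -0.1 kcal/mol. Among the 326 steps of its class computed alike the median move is -0.2 kcal/mol; between -0.8 kcal/mol and +0.4 kcal/mol lie eight of ten: this step lies inside that span. Between B3LYP/def2-SVP and B3LYP-D3(BJ)/def2-SVP the class's median move is small, -0.2 kcal/mol: on a next step of this class computed alike it is the allowance that counts: 0.6 kcal/mol around the barrier at B3LYP/def2-SVP with the median added, as in eight of ten or more of these steps. For this step the sum is 9.8 kcal/mol and the barrier at B3LYP-D3(BJ)/def2-SVP 9.9 kcal/mol: 0.1 kcal/mol apart, within the allowance.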